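`Fc1ccc([C:9]2=[C:1](Cl)[C:3](=[O:8])[C:5](=[O:2])[O:6]2)cc1>>[O+:2]#[C-:5].Fc1ccc([C:9](=[O:6])[C:1](Cl)=[C:3]=[O:8])cc1`

`Cl[C:1]1=[C:9](C2OCCO2)[O:6][C:5](=[O:2])[C:3]1=[O:8]>>[O+:2]#[C-:5].Cl[C:1]([C:9](C1OCCO1)=[O:6])=[C:3]=[O:8]`

Each of the two reactions drawn here, read from left to right, is a loss of carbon monoxide from a furan-2,3-dione to an alpha-oxoketene.

The single change between the two structures is the group on C9: the 4-fluorophenyl member carries a benzene ring with fluorine para to the point of attachment, and the 1,3-dioxolan-2-yl member carries a saturated five-membered ring of three carbons and two oxygens, attached through the carbon that lies between those two oxygens. Everything else is common to both reactants. Each has a five-membered ring of C9, C1, C3, C5 and O6, with a double bond between C9 and C1. C1 bears chlorine, C3 bears O8 as a ketone oxygen, and C5 bears O2 as the carbonyl oxygen of a cyclic ester, whose ring oxygen O6 links C5 to C9.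

In both reactions two bonds break, O6-C5 and C5-C3, and no new bond forms between separate atoms. C5 departs with O2 as carbon monoxide, and C5-O2 becomes its triple bond. The ring is thereby opened. O6-C9 rises to a double bond, C1-C9 drops to a single bond, and C3-C1 rises to a double bond. The changed group therefore sits on an atom that breaks no bond, directly attached to O6, one end of the broken O6-C5 bond. The second product is an open chain: a ketone at C9 that keeps the group, joined to C1, which keeps its chlorine and forms the ketene unit with C3 and O8.

A barrier means, for both members, the height above the reactant at its lowest located minimum; the numbers compared are electronic energies at B3LYP-D3(BJ)/def2-SVP; a gap is called only where it is larger than 1.0 kcal/mol; the energies in both media rest on the geometries optimised in the gas phase.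

The 4-fluorophenyl member's barrier stands at 35.4 kcal/mol and the 1,3-dioxolan-2-yl member's at 30.1 kcal/mol in the gas phase; the 1,3-dioxolan-2-yl member's is the lower by 5.3 kcal/mol.

In a conductor-like polarizable continuum model of acetonitrile one finds a barrier of 38.4 kcal/mol for the 4-fluorophenyl member and of 32.6 kcal/mol for the 1,3-dioxolan-2-yl member: the 1,3-dioxolan-2-yl member has the lower one, by 5.8 kcal/mol.

With the change of medium the 4-fluorophenyl member's barrier moves by +3.0 kcal/mol and the 1,3-dioxolan-2-yl member's by +2.5 kcal/mol; with its sign, as the 1,3-dioxolan-2-yl member's barrier less the 4-fluorophenyl member's, the gap reads -5.3 kcal/mol and then -5.8 kcal/mol: a move of 0.5 kcal/mol.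

With 345 pairs of 238 reactions of this class counted, barriers move by 3.0 kcal/mol in the median, gaps by 0.4 kcal/mol, each taken without its sign; in eight of ten pairs the gap moves by 0.9 kcal/mol at most; among the 196 pairs with a called gap in the gas phase the order is the same in the conductor-like model of acetonitrile for 183, the other way round for none and too close to call for 13; this pair is one of those counted.

For a further pair of this class, the gap in the gas phase stands for the gap in the conductor-like model of acetonitrile, give or take 0.9 kcal/mol in eight cases of ten; the barriers themselves move at least twice as far: 3.0 kcal/mol in the median against 0.4 kcal/mol; none of these numbers says how accurate the continuum model is.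

The gap of this pair moves by 0.5 kcal/mol, which lies within the 0.9 kcal/mol of eight in ten; the order of the two holds, with the 1,3-dioxolan-2-yl member the lower in the gas phase as in the conductor-like model of acetonitrile.

How often such an estimate holds was counted on some computed cases of the class; for further cases it may hold less often.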